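At the top of the climb, how far has each of the two new ring bonds come?

The step as drawn is `COC(=O)[C:9]#[N+:6][N-:8]C.CC[N:7]=[C:3]=S>>CC[n:7]1[c:9](C(=O)OC)[n:6][n:8](C)[c:3]1=S`. Here partner A is `C[N-:8][N+:6]#[C:9]C(=O)OC`, which bears N6, N8 and C9, and partner B is `CC[N:7]=[C:3]=S`, which bears C3 and N7. As drawn, from left to right, this step is a 1,3-dipolar cycloaddition of a nitrile imine to an isothiocyanate. This way round at the carbon-nitrogen double bond is one of several ways in which these two partners could add: at either double bond of the isothiocyanate group, and either way round at each; calculation alone does not settle which way such partners take in an experiment.

Start with the drawing. In partner A, the ester group sits on C9, and C9 is joined to N6 by a triple bond. N6 carries the formal plus charge and is bonded to N8, which carries the formal minus charge and a methyl group. In partner B, an ethyl group sits on N7, and N7 is double-bonded to C3, which is also double-bonded to sulfur. Of the two double bonds on C3, the one to N7 is the one that reacts. The drawing asks for two new bonds, C9-N7 and N8-C3. They close a five-membered ring of C9, N6, N8, C3 and N7, with the sulfur outside the ring on C3.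

Two things are open from the structures. Does the carbon bearing the ester group reach N7 at the same pace as N8 reaches C3? And which partner gives electrons to the other?

The optimised saddle point, with a single imaginary frequency of 303i cm-1, holds the reacting atoms in a ring of five. Its two forming bonds stand at 2.28 Å for C9-N7 and 2.22 Å for N8-C3 at the transition state. For the finished ring, the calculation has C9-N7 measuring 1.38 Å at the product end of the path, with N8-C3 measuring 1.38 Å.

Distances are one gauge of progress, and bond order is another. By bond order is meant the Wiberg bond order in the IAO basis, by charge the IAO charge, at B3LYP-D3(BJ)/def2-SVP. The saddle point has a C9-N7 bond order of 0.21 at the transition state and an N8-C3 bond order of 0.24. C9-N7 has made 18% of its change in bond order, and N8-C3 has made 20% of its change in bond order. On the question of pace, N8-C3 and C9-N7 are about equally far along at the transition state, with a synchronicity of 0.95 at the transition state. The saddle point is early, and the path has a single stage.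

What of the bonds already in place in the two partners? At the saddle point they stand at an N6-N8 bond order of 1.53 at the transition state, a C9-N6 bond order of 1.97 and an N7-C3 bond order of 1.93.

Now the electrons. Among the frontier orbitals, the gap from the HOMO of partner B to the LUMO of partner A at B3LYP-D3(BJ)/def2-SVP, 5.3 eV, is smaller than the gap from the HOMO of partner A to the LUMO of partner B at B3LYP-D3(BJ)/def2-SVP, 6.5 eV. The atoms that meet carry charges as well. On partner A, the calculation places -0.23 e on N8 at the reactant end of the path and -0.14 e on N8 at the transition state. On partner B, N7 has -0.18 e on N7 at the reactant end of the path and -0.21 e on N7 at the transition state.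

That leaves the energy: how high is the top, and where does the step end? What follows is enthalpy at ωB97M-V/def2-TZVP on geometries from B3LYP-D3(BJ)/def2-SVP in the gas phase, with each barrier counted from the separated molecules, wherever nothing else is named. The climb comes out as a barrier of 14.8 kcal/mol at ωB97M-V/def2-TZVP//B3LYP-D3(BJ)/def2-SVP in the gas phase, in enthalpy, above the separated molecules. The step ends with a -84.0 kcal/mol reaction energy at ωB97M-V/def2-TZVP//B3LYP-D3(BJ)/def2-SVP in the gas phase, in enthalpy, between the separate, relaxed molecules of the two sides.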